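I start with the drawing. The first reaction is `CC[C:3](C)=[N+:7]=[N-:1].FC(F)(F)OC[C:6]#[CH:2]>>CC[C@:3]1(C)[N:7]=[N:1][C:6](COC(F)(F)F)=[CH:2]1`. The second is `CC[C:3](C)=[N+:7]=[N-:1].C1COC(C[C:6]#[CH:2])O1>>CC[C@:3]1(C)[N:7]=[N:1][C:6](CC2OCCO2)=[CH:2]1`. The diazo compound `CC[C:3](C)=[N+:7]=[N-:1]` stands in both, and I treat it as fixed. Its carbon C3 carries a methyl and an ethyl group. N1 is its terminal nitrogen and N7 its central one. On the alkyne side, C2 is the end that keeps its hydrogen. C6 is the inner alkyne carbon, and it carries a methylene. That methylene is where the two reactions part. In `[CH:2]#[C:6]COC(F)(F)F` it bears the trifluoromethoxy group. In `[CH:2]#[C:6]CC1OCCO1` it bears the 1,3-dioxolan-2-yl group. So the change sits next to C6, an atom that gains a bond. Two bonds form: C3-C2 and N1-C6. A ring of five atoms closes, with C3, N7, N1, C6 and C2 in it.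

What would one guess from this alone? The forecaster reasoned that neither group was conjugated with the triple bond. It reasoned that both groups would act by induction through the methylene. It expected three fluorines to strip the oxygen of its donating character. That pull should lower the empty orbitals of the alkyne and make C2 and C6 better acceptors. The 1,3-dioxolan-2-yl group should withdraw more weakly with its oxygens one carbon further from the triple bond. The forecaster concluded that the trifluoromethoxy member would have the lower barrier. It guessed a figure for the gap as well.

Unless something else is named, barriers are counted from the separated molecules and given in electronic energy, in the gas phase, at ωB97M-V/def2-TZVP//B3LYP-D3(BJ)/def2-SVP. The blind forecast that the trifluoromethoxy member would have the lower barrier holds: the barrier in electronic energy above the separated molecules at ωB97M-V/def2-TZVP//B3LYP-D3(BJ)/def2-SVP in the gas phase for the 1,3-dioxolan-2-yl member, 11.6 kcal/mol, is higher than that for the trifluoromethoxy member, 8.2 kcal/mol. On the size of the gap, the blind forecast of 1.2 kcal/mol for the gap by which the trifluoromethoxy member would lie below the other, both barriers taken in electronic energy above the separated molecules at ωB97M-V/def2-TZVP//B3LYP-D3(BJ)/def2-SVP in the gas phase, came out 2.2 kcal/mol too small. From one member to the other, the barrier in electronic energy above the separated molecules at ωB97M-V/def2-TZVP//B3LYP-D3(BJ)/def2-SVP in the gas phase of the 1,3-dioxolan-2-yl member lies 3.4 kcal/mol above that of the trifluoromethoxy member.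

Now I open up the two transition states. I take the bonds one at a time. The changed group stands next to C6. The bond to ask about now is N1-C6. In the optimised structures, N1-C6 at the transition state of the 1,3-dioxolan-2-yl member, 2.37 Å, is shorter than that bond at the transition state of the trifluoromethoxy member, 2.43 Å.

Then I go to C3-C2, at the end of the alkyne that carries hydrogen. I also want to know how far the forming bonds have come. Bond orders are Wiberg bond orders in the IAO basis, at B3LYP-D3(BJ)/def2-SVP. The two members are about the same in the C3-C2 distance and the mean share of their change in bond order that the two forming bonds have made, all at the transition state.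

How evenly do the two bonds change? The synchronicity at the transition state of the 1,3-dioxolan-2-yl member, 0.85, is larger than that at the transition state of the trifluoromethoxy member, 0.77.

Where on the path do these saddle points sit? The transition state is early in both members.

Where does the step end? The reaction energy in electronic energy between the separate, relaxed molecules of the two sides at ωB97M-V/def2-TZVP//B3LYP-D3(BJ)/def2-SVP in the gas phase for the 1,3-dioxolan-2-yl member, -60.2 kcal/mol, is higher than that for the trifluoromethoxy member, -63.3 kcal/mol.

I have one check left: the barriers at the level of the geometries. The barrier in electronic energy above the separated molecules at B3LYP-D3(BJ)/def2-SVP in the gas phase for the 1,3-dioxolan-2-yl member, 7.9 kcal/mol, is higher than that for the trifluoromethoxy member, 5.1 kcal/mol.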